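`COC(=O)[C:7]1=[CH:2][C@@H:5]2[C@@H](OC)C[C@H:9]1[O:8][C:3]2=O`

C5-C3 and C9-O8 have to break, and no new bond joins atoms that were apart: `COC(=O)[C:7]1=[CH:2][C@@H:5]2[C@@H](OC)C[C@H:9]1[O:8][C:3]2=O>>COC(=O)[C:7]1=[CH:9]C[C@H](OC)[CH:5]=[CH:2]1.O=[C:3]=[O:8]`. The step drawn here, read from left to right, is a retro-Diels-Alder loss of carbon dioxide from the bicyclic adduct of a 2-pyrone and an alkene.

Note to self: get the cage straight, with labels on, from `COC(=O)[C:7]1=[CH:2][C@@H:5]2[C@@H](OC)C[C@H:9]1[O:8][C:3]2=O`. The carbon skeleton is a six-membered ring, and a lactone bridge spans it. The bridgehead carbons are C5 and C9, each carrying one hydrogen. Three bridges run between them. The alkene bridge is C2 and C7, joined by a double bond, with C2 on C5 and C7 on C9. The lactone bridge has C3 on C5 and O8 on C9; C3 and O8 are bonded to each other, and C3 also carries the carbonyl oxygen. The saturated bridge has two carbons: the one bearing the methoxy group stands on C5, and a methylene carbon stands on C9.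

What sits at the reacting atoms, as drawn: C7 bears the methyl ester group, and C7 is bonded directly to C9, the carbon that carries O8. C2 bears a hydrogen. The methoxy group is on no labelled atom; its carbon is the neighbour of C5.

Now the bookkeeping, bond by bond. C5-C3 breaks. C9-O8 breaks. That frees the C3 and O8 pair with the carbonyl oxygen as carbon dioxide, `O=[C:3]=[O:8]`, and O8-C3 rises to a double bond. In the carbon ring, C5-C2 rises to a double bond, C7-C9 rises to a double bond, and C2-C7 drops to a single bond.

The ring product is `COC(=O)[C:7]1=[CH:9]C[C@H](OC)[CH:5]=[CH:2]1`. Its two double bonds are joined through C2-C7. The ester group is still on C7, which is now double-bonded to C9. The methoxy carbon now stands beside the alkene carbon C5, and the methylene carbon beside the alkene carbon C9. The reactant has three stereocentres: C5, C9 and the methoxy carbon. In the ring product the methoxy carbon is the one that remains.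

A bond's progress is the share made of its change in Wiberg bond order from end to end of the path; the energies, electronic, in the gas phase, at B3LYP-D3(BJ)/def2-SVP, count from the minimum at the reactant end of the path. 31.5 kcal/mol is the barrier, -7.8 kcal/mol the reaction energy. The saddle point has C5-C3 at 1.83 Å (bond order 0.54) and C9-O8 at 2.14 Å (bond order 0.29). At the saddle point the two breaking bonds have come 55% of their way on the mean; its class, 246 steps computed alike, has a median of 54%, with eight of ten from 53% to 55%: this step lies at the upper edge of that span, within a point of its end. Of these steps the half with a reaction energy of -9.5 kcal/mol or under has its saddle points at a median of 54%, the other half at 54%: within a point of each other: in this class the two halves do not part; this step is of the less downhill half. Its class beside two others computed alike, in the order of their median reaction energies; each gives that median and the median of how far the bonds have come at the saddle points: 789 steps of the kind a 1,3-dipolar cycloaddition of a nitrile sulfide to an alkene: -35.1 kcal/mol, 27%; this step's own class, 246 steps: -9.5 kcal/mol, 54%; 72 steps of the kind a [3,3]-sigmatropic shift of an allylic azide (Winstein rearrangement): +3.5 kcal/mol, 52%. Over the steps of this step's class the bond in C5-C3's place is the further along at the saddle point in 0 of every 100, the one in C9-O8's place in 100; in 0 the two are level or no call can be made; in this step C9-O8 is the further along. On a next step of this step's class allow for one point to either side of the class's median: eight of ten or more of its steps lie within that. At the more reliable ωB97M-V/def2-TZVP the median reaction energy for the 1,3-dipolar cycloaddition of a nitrile sulfide to an alkene would be about -45 kcal/mol in place of -35.1 kcal/mol.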